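Student: What happens, bond by bond, when this azide meets this alkyne?

Tutor: Let us begin at the reactant end of the path, where the two molecules are still separate: the azide `COC(=O)N=[N+]=[N-]` and the alkyne `C#CCOC(F)(F)F`. With labels on the reacting atoms, the step is drawn as `COC(=O)[N:2]=[N+:1]=[N-:3].FC(F)(F)OC[C:4]#[CH:5]>>COC(=O)[n:2]1[n:1][n:3][cH:5][c:4]1COC(F)(F)F`. The step drawn here, read from left to right, is a 1,3-dipolar cycloaddition of an azide to an alkyne.

Read the labels slowly, one molecule at a time. The azide is a chain of three nitrogens with N1 in the middle. N2 carries the methoxycarbonyl group, and N3 is the free end of the chain. In the alkyne, C4 and C5 share the triple bond. C5 carries a hydrogen, and C4 carries a methylene group, which leads through an oxygen to the trifluoromethyl group.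

Now look at the product. It holds a five-membered ring with three nitrogens and two carbons. The ring runs N2, N1, N3, C5, C4 and back to N2. Two bonds must form for that: N2-C4 and N3-C5. N2 joins C4, so the methoxycarbonyl group and the side chain end up on neighbouring ring atoms. C5 keeps its hydrogen. N1-N3 and C4-C5 are drawn as a double and a triple bond in the reactants, and in the product both are bonds of the ring.

Two conventions will carry us along the path. Throughout, the level is B3LYP-D3(BJ)/def2-SVP in the gas phase, the energies are given in electronic energy and a barrier is counted from the complex of the two partners, unless something else is named. Also, by bond order is meant the Wiberg bond order in the IAO basis.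

Where do N2, C4, N3 and C5 stand near the start of the stretch, and what is the energy there? Once 2% of the stretch of the path in which the bonds change lies behind, the electronic energy at B3LYP-D3(BJ)/def2-SVP in the gas phase has come to 12.4 kcal/mol above the complex of the two partners; N2-C4 measures 2.45 Å (bond order 0.07), N3-C5 measures 2.54 Å (0.07).

Where on the path does the transition state lie? The transition state lies at 33% of the stretch of the path in which the bonds change.

How high does the energy stand there? For this step the calculation finds an 18.2 kcal/mol barrier at B3LYP-D3(BJ)/def2-SVP in the gas phase, in electronic energy, above the complex of the two partners. Beside it stands a 22.9 kcal/mol barrier at ωB97M-V/def2-TZVP//B3LYP-D3(BJ)/def2-SVP in the gas phase, in electronic energy, above the complex of the two partners.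

How far have the two forming bonds come at that saddle point? The two forming bonds have made 23% of their change in bond order at the transition state, on average: by that measure (under 40% early, over 60% late) it is early; where it lies on the way, in per cent of the stretch, is another measure. The path runs in one stage.

Where do the same four atoms stand near the close of the stretch? Once 97% of the stretch of the path in which the bonds change lies behind, the electronic energy at B3LYP-D3(BJ)/def2-SVP in the gas phase has come to 41.0 kcal/mol below the complex of the two partners; N2-C4 measures 1.52 Å (bond order 1.08), N3-C5 measures 1.40 Å (1.23).

The path goes on beyond the point at 97% of that stretch: the energy there is still 22.1 kcal/mol above the minimum at the product end of the path. The computed step has a reaction energy of -63.1 kcal/mol at B3LYP-D3(BJ)/def2-SVP in the gas phase, in electronic energy, between the minima at the two ends of the path.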